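`c1ccc([C:4]2=[CH:9][C:7](=[O:6])[C:2](=[O:8])[O:5]2)c(C2OCCO2)c1>>c1ccc([C:4]([CH:9]=[C:7]=[O:6])=[O:5])c(C2OCCO2)c1.[C-:2]#[O+:8]`

`Fc1ccccc1-c1ccccc1[C:4]1=[CH:9][C:7](=[O:6])[C:2](=[O:8])[O:5]1>>Fc1ccccc1-c1ccccc1[C:4]([CH:9]=[C:7]=[O:6])=[O:5].[C-:2]#[O+:8]`

Read from left to right, both reactions drawn here are of one class: each is a loss of carbon monoxide from a furan-2,3-dione to an alpha-oxoketene.

Same in both the 1,3-dioxolan-2-yl member and the 2-fluorophenyl member: a five-membered ring of C4, C9, C7, C2 and O5, with O5 as its one ring oxygen. C2 and C7 are neighbouring carbonyl carbons, C2 carrying O8 and C7 carrying O6. C4 and C9 share the ring double bond, C9 bears a hydrogen, and C4 bears a benzene ring. Two bonds break: O5-C2 and C2-C7. No bond forms in either reaction. O5-C4 rises to a double bond, C9-C4 drops to a single bond, C7-C9 rises to a double bond, and C2-O8 rises to a triple bond.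

Now the one change. The 1,3-dioxolan-2-yl member carries a saturated five-membered ring with two oxygens, attached through the carbon between those oxygens. The 2-fluorophenyl member carries a second benzene ring, with fluorine on the carbon next to the link between the two benzene rings. Either group sits on the first benzene ring, at the carbon next to the one bonded to C4. That attachment carbon is two bonds from C4, so the group stands on no reacting atom and on no neighbour of one.

Products, each member: carbon monoxide, made of C2 and O8, plus a ketone at C4 with O5 as its oxygen, and the ketene unit C9, C7 and O6 on that same carbon.

The barriers are told in electronic energy, all of them at B3LYP-D3(BJ)/def2-SVP; no structure is optimised anew in the solvent model: the geometries are the gas-phase ones; two barriers that lie 1.0 kcal/mol or less apart count as too close to call; the two barriers have one kind of zero: the reactant at its lowest located minimum.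

The 1,3-dioxolan-2-yl member's barrier stands at 29.9 kcal/mol and the 2-fluorophenyl member's at 28.9 kcal/mol in the gas phase; the gap, 1.0 kcal/mol, is too close to call.

For the 1,3-dioxolan-2-yl member the barrier in a conductor-like polarizable continuum model of acetonitrile is 32.9 kcal/mol, for the 2-fluorophenyl member it is 31.5 kcal/mol; the gap is 1.4 kcal/mol, and the lower barrier is the 2-fluorophenyl member's.

The barriers move by +3.0 kcal/mol for the 1,3-dioxolan-2-yl member and by +2.6 kcal/mol for the 2-fluorophenyl member between the gas phase and the conductor-like model of acetonitrile; the gap, the 2-fluorophenyl member's barrier less the 1,3-dioxolan-2-yl member's, goes from -1.0 kcal/mol to -1.4 kcal/mol: a move of 0.4 kcal/mol.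

Among 345 counted pairs that 238 reactions of the class form, a barrier's move has a median size of 3.0 kcal/mol, a gap's move one of 0.4 kcal/mol, and eight of ten gaps move by no more than 0.9 kcal/mol; of the 196 pairs whose gap is called in the gas phase, the order is kept in the conductor-like model of acetonitrile by 183, turned round by none and too close to call for 13; the count holds this pair too.

Where a further pair of the class comes in, the gap in the gas phase carries over to the conductor-like model of acetonitrile as it is, within 0.9 kcal/mol in eight cases of ten; a barrier by itself moves by 3.0 kcal/mol in the median, at least twice as far as a gap (0.4 kcal/mol); what is counted is how the change of medium carries through a pair, not the error of the continuum model.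

Worked on this pair: a move of 0.4 kcal/mol, within the 0.9 kcal/mol that eight of ten keep; the order of the two is too close to call in the gas phase and called in the conductor-like model of acetonitrile, with the 2-fluorophenyl member the lower.

How often such an estimate holds was counted on some computed cases of the class; for further cases it may hold less often.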